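The question is which bonds change in `C[C:6](C)=[CH:1]N.C[C:7](C)=[NH:5]>>C[C:7]1(C)[NH:5][CH:1](N)[C:6]1(C)C`, how far the barrier of this step is corrected, and what margin to keep on a further step of its class. The bonds change in a ring of four atoms at the saddle point, which runs from C1 to C6 to C7 to N5 and closes back on C1. A carbon-carbon bond forms, a carbon-nitrogen bond forms, a carbon-carbon double bond becomes a single bond and a carbon-nitrogen double bond becomes a single bond: this pattern the step shares with the other members of its class, steps that start from two molecules, all from a public data set, all recomputed at one level. The class takes in which changing bonds share an atom and leaves out all else in a structure; in size the members go up to 10 non-hydrogen atoms.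

One molecule, `C[C:6](C)=[CH:1]N`, is an enamine. Its double bond C6-C1 joins C6, a carbon with two methyl groups, to C1, a carbon with one hydrogen and an amino group. The other molecule, `C[C:7](C)=[NH:5]`, is the imine of acetone. Its double bond C7-N5 joins C7, a carbon with two methyl groups, to N5, a nitrogen with one hydrogen. C7-C6 forms between the two carbons that carry the methyl groups, and N5-C1 forms between the imine nitrogen and the carbon with the amino group. C6-C1 drops to a single bond, and C7-N5 drops to a single bond. The product, `C[C:7]1(C)[NH:5][CH:1](N)[C:6]1(C)C`, is an azetidine: its new four-membered ring holds three carbons and one nitrogen. C6 now bears four carbons, C7 three carbons and N5, and C1 two nitrogens, a carbon and a hydrogen.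

In this class two molecules meet at the saddle point; its barriers here are measured from the separated molecules, at B3LYP-D3(BJ)/def2-SVP, on that level's own geometries and harmonic frequencies, each gas ideal at 1 atm, 298.15 K. Three terms lead from the electronic barrier to the free energy of activation: zero-point energy, thermal enthalpy, and minus the temperature times the entropy, each as a change. This step's barrier goes from 50.6 kcal/mol in electronic energy to 65.7 kcal/mol in free energy: by +15.1 kcal/mol. The entropy term alone comes to +15.2 kcal/mol: at the saddle point two molecules move as one unit, and free motion has turned into vibration. Over 82 counted steps of the class: a median correction of +13.4 kcal/mol, +12.1 kcal/mol to +14.4 kcal/mol for four in five; this step's correction lies over that range. Adding 13.4 kcal/mol to the electronic barrier of each of these steps gave the one in free energy to within 1.3 kcal/mol in at least four cases in five: the margin to keep. For this step the sum is 64.0 kcal/mol, the computed barrier 65.7 kcal/mol: a gap of 1.7 kcal/mol, outside the margin.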